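The forecaster's first thought on seeing `C[C:7]#[C:2][CH2:6][CH2:3][CH2:1]C` is of a ring: it pictured H1 passing from C1 to C7 while the electrons would move round a cycle of six atoms. Let us put that cycle on the board ourselves from the labelled drawing, `C[C:7]#[C:2][CH2:6][CH2:3][CH2:1]C>>C[CH:1]=[CH2:3].C[CH:7]=[C:2]=[CH2:6]`. Going round we have H1, C1, C3, C6, C2 and C7. C1 carries H1 and a methyl group, C3 and C6 are the other two methylene carbons of the chain, and C2 and C7 are the alkyne carbons, with a methyl group on C7. On the product side we see two molecules, `[CH2:3]=[CH:1]C` and `[CH2:6]=[C:2]=[CH:7]C`. So C1-H1 breaks, C3-C6 breaks, and C7-H1 forms. C1-C3 rises to a double bond, and so does C6-C2. C2-C7 drops to a double bond.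

Now to how the forecaster went on from there. It reasoned that a fragmentation of a plain hydrocarbon, with nothing to help it, should face a high barrier. The forecaster thought that two features would moderate the climb. It expected the bond to H1 to be somewhat weaker because C1 is a secondary carbon with a methyl group. It also expected the methyl group on C7 to steady the growing allene end slightly, so its guess for the barrier would sit a little under that of a terminal alkyne taking a primary hydrogen.

On the geometry, the forecaster pictured the hydrogen roughly midway between its two carbons. It expected the new bond to C7 to be the longer of the two, since the receiving carbon is an alkyne carbon and since the step should cost energy, but that second reason is mistaken: by Hammond's postulate an uphill step favours a later transition state, and so a shorter new bond. The hydrogen would be essentially shared, and so the forecaster judged that the transition state should be central.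

Let us see what the calculation gives for the saddle point. It shows C7-H1 at 1.28 Å and C1-H1 at 1.48 Å and C3-C6 at 2.11 Å at the transition state. For the two bonds to the hydrogen, C1-H1 at the transition state, 1.48 Å, is longer than C7-H1, 1.28 Å. For reference we have C1-H1 measuring 1.10 Å at the reactant end of the path, and C7-H1 measuring 1.10 Å at the product end of the path. The chain bond starts with C3-C6 measuring 1.54 Å at the reactant end of the path.

How far has each bond gone? A word on bookkeeping before we answer: the charges are IAO charges and the bond orders are of Wiberg's kind, in the IAO basis, at B3LYP-D3(BJ)/def2-SVP. By that count, C7-H1 has made 58% of its change in bond order at the transition state, and C1-H1 has made 61% of its change in bond order. For the carbon-carbon bond of the chain, C3-C6 has made 52% of its change in bond order. On the two bonds to hydrogen the calculation finds that C1-H1 and C7-H1 are about equally far along at the transition state. Over the whole ring, the three forming and breaking bonds have made 57% of their change in bond order on average at the transition state. We also note that the path runs in one stage.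

What moves at the top of the path? The calculation gives a single imaginary frequency of 824i cm-1. In that motion C1-H1 makes up 53% of the stretching of the three forming and breaking bonds in the imaginary mode, and C7-H1 makes up 40% of the stretching of the three forming and breaking bonds in the imaginary mode.

Now we need the height, and with it a convention: barriers are counted from the minimum at the reactant end of the path; unless something else is named they are given in electronic energy, in the gas phase, at ωB97M-V/def2-TZVP//B3LYP-D3(BJ)/def2-SVP. The calculation gives a barrier of 63.0 kcal/mol in electronic energy above the minimum at the reactant end of the path at ωB97M-V/def2-TZVP//B3LYP-D3(BJ)/def2-SVP in the gas phase. Across the step it gives a reaction energy of 24.0 kcal/mol in electronic energy between the minima at the two ends of the path at ωB97M-V/def2-TZVP//B3LYP-D3(BJ)/def2-SVP in the gas phase.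

We can now go through the guesses one at a time. On the height of the climb, the blind forecast of 58.0 kcal/mol for the barrier in electronic energy above the minimum at the reactant end of the path at ωB97M-V/def2-TZVP//B3LYP-D3(BJ)/def2-SVP in the gas phase came out 5.0 kcal/mol too low. On the new bond to hydrogen, the blind forecast of 1.45 Å for C7-H1 at the transition state came out 0.17 Å too long. On the old bond to hydrogen, the forecast of 1.35 Å for C1-H1 came out 0.13 Å too short, which counts as a hit. On the place of the saddle point along the path, the blind forecast that the transition state would be central holds: the saddle point is central.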